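In `C[S@:3](=O)[O:9][CH2:2][C:4](c1ccc(Br)cc1)=[CH2:1]>>C[S@@:3](=O)([CH2:1][C:4](c1ccc(Br)cc1)=[CH2:2])=[O:9]`, the reacting sulfur S3 carries a methyl group and a doubly bonded oxygen, and its single bond to O9 links it to the methylene carbon C2. Next to C2 stands C4, which bears a phenyl ring with a bromine atom para to C4 and a double bond to the terminal methylene carbon C1. As drawn, from left to right, this step is a [2,3] rearrangement of an allyl sulfinate to an allyl sulfone. The carbon-sulfur bond C1-S3 forms at the terminal alkene carbon, and C2-O9 breaks at the opposite end of the three-carbon unit. Within that unit, C1-C4 drops to a single bond and C4-C2 rises to a double bond. O9-S3 also rises to a double bond. At the saddle point, the reacting atoms C1, C4, C2, O9 and S3 form a ring of five atoms. In the product, S3 is bonded to four atoms: the methyl group, two doubly bonded oxygens and C1. C1 is now a methylene bridge between S3 and C4, and C2 is the terminal alkene carbon. Barriers from the reactant at its lowest located minimum, in electronic energy, in the gas phase, on geometries optimised at B3LYP-D3(BJ)/def2-SVP. From B3LYP/def2-SVP to B3LYP-D3(BJ)/def2-SVP this step's barrier goes from 37.5 kcal/mol to 36.4 kcal/mol: by -1.1 kcal/mol. That move has a median of -1.1 kcal/mol in its class (38 steps computed alike) and runs from -2.2 kcal/mol to -0.3 kcal/mol in eight of ten: this step lies inside that span. For a next step computed alike expect the barrier at B3LYP-D3(BJ)/def2-SVP within 1.1 kcal/mol of its barrier at B3LYP/def2-SVP plus the class's median: of the steps counted, eight of ten or more bear that out. With nothing added this step's barriers at B3LYP/def2-SVP and at B3LYP-D3(BJ)/def2-SVP lie 1.1 kcal/mol apart; the class's median added gives a sum of 36.4 kcal/mol, 0.0 kcal/mol away: within the allowance. The 38 steps counted include this step.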